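The forecaster reasoned from the structures alone, and its first thought was of two oxygens at the ends of one chain. I write the step down before I go on: `C[C:1](=O)[O:7]/[CH:2]=[C:5](/F)[C:6](C)=[O:9]>>C[C:1](=O)[O:9]/[C:6](C)=[C:5](/F)[CH:2]=[O:7]`.

The step drawn here, read from left to right, is a 1,5-shift of an acyl group between the two oxygens of an enol ester of a 1,3-dicarbonyl compound.

I read the left side atom by atom. C1 is the acetyl carbon, and it is bonded to O7. O7 is bonded to C2, which carries a hydrogen. C2 is double-bonded to C5, and C5 carries the fluorine. C5 is bonded to C6, which bears a methyl group and the carbonyl oxygen O9.

Now the right side. C1 is bonded to O9. C6 is double-bonded to C5. C2 has become an aldehyde carbon, with O7 as its carbonyl oxygen.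

I commit to the bookkeeping. O9-C1 forms. O7-C1 breaks. C6-C5 rises to a double bond, and so does C2-O7. O9-C6 drops to a single bond, and so does C5-C2.

Next I follow the forecaster through its argument. The forecaster reasoned that C1 must pass through a roughly tetrahedral arrangement with two long partial bonds to oxygen. It reasoned that the acetyl carbonyl oxygen would carry extra negative charge. The forecaster argued that both oxygens belong to one delocalized system, which would keep that charge spread. It thought that rehybridizing an ester carbon and breaking a full carbon-oxygen single bond would still cost energy. The forecaster expected the fluorine on C5 to weaken the nucleophilicity of O9. That should nudge the barrier upward. The forecaster judged that the product would trade a ketone for an aldehyde and gain an enol ester on a more substituted alkene carbon. It concluded that the two sides should be nearly balanced. A transition state close to the midpoint would then be expected. The two partial bonds should have similar lengths. The forecaster judged the breaking bond to be very slightly longer than the forming one.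

I leave the argument there and turn to the calculation. I begin with the saddle point itself, which has a single imaginary frequency of 417i cm-1. The path has a single stage.

I take the breaking bond now. The reactant has O7-C1 at 1.39 Å at the reactant end of the path. The optimised saddle point has O7-C1 at 1.79 Å at the transition state. The forecast of 1.92 Å for O7-C1 was 0.13 Å too long, which counts as a hit.

I go to the other oxygen. The product has O9-C1 at 1.39 Å at the product end of the path. The saddle point has O9-C1 at 1.78 Å at the transition state. The forecast of 1.88 Å for O9-C1 was 0.10 Å too long, which counts as a hit. O9-C1 at the transition state, 1.78 Å, and O7-C1, 1.79 Å, are about the same.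

I check the motion of the saddle point too. Of the stretching of the two forming and breaking bonds in the imaginary mode, O9-C1 makes up 47%. Of the stretching of the two forming and breaking bonds in the imaginary mode, O7-C1 makes up 53%.

Distances alone leave the electrons out, so I need a second measure. Bond orders are Wiberg bond orders in the IAO basis and charges are IAO charges, at B3LYP-D3(BJ)/def2-SVP. The two bonds at C1 show an O9-C1 bond order of 0.44 at the transition state and an O7-C1 bond order of 0.43. The chain carries a C6-C5 bond order of 1.30 and a C2-O7 bond order of 1.43. Its remaining two bonds show an O9-C6 bond order of 1.41 and a C5-C2 bond order of 1.37.

I go through the charges atom by atom. For O7 I set -0.32 e on O7 at the reactant end of the path beside -0.39 e on O7 at the transition state. For O9 I set -0.41 e on O9 at the reactant end of the path beside -0.39 e on O9 at the transition state. For C1 I set 0.54 e on C1 at the reactant end of the path beside 0.55 e on C1 at the transition state.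

How far has the exchange come? O9-C1 has covered 45% of the way to its product bond order. O7-C1 has covered 55% of the way to its product bond order. On average the two forming and breaking bonds stand at 50% of their change in bond order. The blind forecast that the transition state would be central holds: the saddle point is central.

Now the energy. The level is ωB97M-V/def2-TZVP//B3LYP-D3(BJ)/def2-SVP in the gas phase and the energies are given in free energy (harmonic, 1 M), unless something else is named; a barrier is counted from the minimum at the reactant end of the path. The balance of the step comes to a 0.5 kcal/mol reaction energy in free energy (harmonic, 1 M) between the minima at the two ends of the path at ωB97M-V/def2-TZVP//B3LYP-D3(BJ)/def2-SVP in the gas phase.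

I test a continuum around the molecule next. Going from the gas phase to a conductor-like polarizable continuum model of acetonitrile at B3LYP-D3(BJ)/def2-SVP, in electronic energy, raises the barrier, counted from the reactant at its lowest located minimum, by 1.4 kcal/mol. Going from the gas phase to the SMD (solvation model based on density) continuum model of toluene at B3LYP-D3(BJ)/def2-SVP, in electronic energy, moves the barrier, counted from the reactant at its lowest located minimum, by 0.1 kcal/mol, which counts as about the same.

The height of the climb remains. With the saddle point and the minima on both sides kept as optimised at B3LYP-D3(BJ)/def2-SVP, the barrier in free energy (harmonic, 1 M) above the minimum at the reactant end of the path in the gas phase comes to 15.1 kcal/mol at B3LYP-D3(BJ)/def2-SVP, 15.2 kcal/mol at B3LYP/6-31G(d), 14.8 kcal/mol at B3LYP-D3(BJ)/6-31G(d), 14.9 kcal/mol at B3LYP-D3(BJ)/def2-TZVP and 18.3 kcal/mol at ωB97M-V/def2-TZVP. The blind forecast of 27.0 kcal/mol for the barrier in free energy (harmonic, 1 M) above the minimum at the reactant end of the path at ωB97M-V/def2-TZVP//B3LYP-D3(BJ)/def2-SVP in the gas phase was 8.7 kcal/mol too high.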